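Start with what the forecaster had in front of it: the structures, the two bonds that change, the level, the medium and the question asked. It had no number from the calculation. You can share that view, so here is the reaction as drawn: `FC(F)(F)[C:7]1=[C:3](C(F)(F)F)[C@@:9]2(C3CC3)O[C@@H:2]1[CH:6]=[CH:5]2>>FC(F)(F)[C:7]#[C:3]C(F)(F)F.C1CC1[c:9]1o[cH:2][cH:6][cH:5]1`.

The step drawn here, read from left to right, is a retro-Diels-Alder loss of an alkyne from a 7-oxanorbornadiene to a furan.

What can you read off the left-hand side? The molecule is a six-membered carbon ring with one oxygen bridging two of its atoms. That oxygen links C9 and C2. C9 carries a cyclopropyl group and C2 carries a hydrogen. C3 and C7 share a double bond, and each carries a trifluoromethyl group. C5 and C6 share the other double bond. Which bonds must go? C9-C3 and C2-C7 break, and that leaves the alkyne `FC(F)(F)C#CC(F)(F)F` and the furan `c1coc(C2CC2)c1`.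

What would somebody with only this view reason? The forecaster reasoned that the departing alkyne would be electron-poor and the diene part electron-rich, so the transition state should have some charge-transfer character. It expected the cyclopropyl group to donate into any electron deficiency at C9, whereas C2 would offer only its hydrogen. The forecaster inferred that C9-C3 would be noticeably the longer bond at the transition state.

And the barrier? The forecaster judged that opening the bicyclic skeleton and forming the furan would both help the step along. It also assumed that the gain from making two molecules would be only partly felt at the transition state. The forecaster then inferred a single figure for the barrier.

Where should the transition state lie along the path? The forecaster thought the step would be close to thermoneutral in free energy with entropy counted. It reasoned that both bonds would have stretched with the fragments still unformed, which should put the transition state roughly midway between reactant and products.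

Now to the calculation. The path has a single stage, and its saddle point carries a single imaginary frequency of 383i cm-1.

Take the bond at the cyclopropyl end. The optimised structure begins with C9-C3 measuring 1.57 Å at the reactant end of the path, and the saddle point has C9-C3 measuring 2.33 Å at the transition state. The forecast of 2.24 Å for C9-C3 is 0.09 Å shorter than the calculated value and counts as a hit.

Now look at the bond at the hydrogen-bearing end. The computed path starts from C2-C7 measuring 1.56 Å at the reactant end of the path and arrives at C2-C7 measuring 2.06 Å at the transition state. For that distance, the forecast of 2.12 Å for C2-C7 is 0.06 Å longer than the calculated value and counts as a hit. Side by side, C2-C7 at the transition state, 2.06 Å, is shorter than C9-C3, 2.33 Å.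

How is the motion at the saddle point shared out? Of the stretching of the two breaking bonds in the imaginary mode, C2-C7 makes up 71%.

How high is the climb? An energy needs its convention, so fix that now. What follows is free energy (low modes after Grimme, 1 M) at ωB97M-V/def2-TZVP on geometries from B3LYP-D3(BJ)/def2-SVP in the gas phase wherever nothing else is named, with each barrier counted from the reactant at its lowest located minimum. The calculation arrives at a barrier of 34.5 kcal/mol in free energy (low modes after Grimme, 1 M) above the reactant at its lowest located minimum at ωB97M-V/def2-TZVP//B3LYP-D3(BJ)/def2-SVP in the gas phase. The blind forecast of 29.0 kcal/mol for the barrier in free energy (low modes after Grimme, 1 M) above the reactant at its lowest located minimum at ωB97M-V/def2-TZVP//B3LYP-D3(BJ)/def2-SVP in the gas phase lies 5.5 kcal/mol under the calculated value.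

The step as a whole carries an 11.6 kcal/mol reaction energy in free energy (low modes after Grimme, 1 M) between the separate, relaxed molecules of the two sides at ωB97M-V/def2-TZVP//B3LYP-D3(BJ)/def2-SVP in the gas phase. At this level, the step lies further uphill than the forecaster's guess of close to thermoneutral.

One more convention comes in for the last question. Bond orders are Wiberg bond orders in the IAO basis and charges are IAO charges, at B3LYP-D3(BJ)/def2-SVP. What holds the two fragments at the saddle point? The breaking bonds show a bond order of 0.28 for C9-C3 at the transition state and a bond order of 0.42 for C2-C7. Around the ring that becomes the furan, you find a bond order of 1.29 for C9-C5, a bond order of 1.29 for C6-C2 and a bond order of 1.54 for C5-C6. Between the two alkyne carbons stands a bond order of 2.34 for C7-C3.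

So how far along is the saddle point? Bond by bond, C9-C3 stands at 70% of its change in bond order, and C2-C7 stands at 56% of its change in bond order. The two breaking bonds have made 63% of their change in bond order on average. The blind forecast that the transition state would be central does not hold: this is a late transition state.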